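`C[C@H:7]1[CH:9]=[C:2](OC(F)(F)F)[CH2:1][S:6]1(=O)=O>>C/[CH:7]=[CH:9]/[C:2](OC(F)(F)F)=[CH2:1].O=[S:6]=O`

`CC(=O)OC[C:2]1=[CH:9][C@H:7](C)[S:6](=O)(=O)[CH2:1]1>>CC(=O)OC[C:2](/[CH:9]=[CH:7]/C)=[CH2:1].O=[S:6]=O`

The pair shown is made of two reactions of a single class: from left to right as drawn, a cheletropic loss of sulfur dioxide from a 3-sulfolene to a diene each time.

Single change between the two structures: the group on C2, a trifluoromethoxy group in the trifluoromethoxy member and an acetoxymethyl group in the acetoxymethyl member. Left-hand side of each: one molecule, a five-membered ring of S6, C7, C9, C2 and C1, with two oxygens on S6, a methyl group on the stereocentre C7 and a ring double bond C9-C2. Right-hand side of each: two separate molecules, sulfur dioxide, which holds S6, and an open-chain diene running C1, C2, C9, C7. Bond changes, the same for both members: C7-S6 breaks and C1-S6 breaks, so S6 ends up bonded to no carbon and the ring is gone. C2-C1 rises to a double bond, C7-C9 rises to a double bond, and C9-C2 drops to a single bond. The changed group sits on C2 on both sides, and C2 is itself an atom whose bonds change, next to C1. In the trifluoromethoxy member the group's oxygen is bonded directly to C2. In the acetoxymethyl member a methylene carbon is bonded to C2, and the ester oxygen is two bonds from C2. On the right-hand side, C2 is an inner carbon of the diene and C1 its methylene end.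

Reaction energies are ranked with their signs, the more negative being the lower, and not ranked at 1.0 kcal/mol or less apart; reactants and products keep the structures optimised at B3LYP-D3(BJ)/def2-SVP, at whichever level their energy is computed; what is compared throughout is the electronic reaction energy in the gas phase; one definition serves both members: right-hand side less left-hand side, taken between the separate, relaxed molecules of the two sides.

The reaction energies at B3LYP-D3(BJ)/def2-SVP are 4.8 kcal/mol (the trifluoromethoxy member) and 8.8 kcal/mol (the acetoxymethyl member); the trifluoromethoxy member's reaction energy is the lower of the two, by 4.0 kcal/mol.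

For the reaction energy at B3LYP-D3(BJ)/def2-TZVP the calculation returns 9.3 kcal/mol for the trifluoromethoxy member and 13.1 kcal/mol for the acetoxymethyl member: a difference of 3.8 kcal/mol, and the trifluoromethoxy member lies lower.

Run the acetoxymethyl member's reaction forwards and the trifluoromethoxy member's backwards, on paper: the energy of that exchange is the acetoxymethyl member's reaction energy less the trifluoromethoxy member's.

Between B3LYP-D3(BJ)/def2-SVP and B3LYP-D3(BJ)/def2-TZVP the shifts in reaction energy are +4.5 kcal/mol for the trifluoromethoxy member, +4.3 kcal/mol for the acetoxymethyl member; that takes the difference from +4.0 kcal/mol to +3.8 kcal/mol: a change of 0.2 kcal/mol.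

In this class, where 397 pairs of 293 reactions are counted, signs aside, the median is 4.3 kcal/mol for a reaction energy's shift and 0.5 kcal/mol for a difference's change, and 1.1 kcal/mol bounds the change in eight pairs out of ten; ranking is possible at B3LYP-D3(BJ)/def2-SVP for 300 pairs: at B3LYP-D3(BJ)/def2-TZVP the ranking comes out the same in 274, opposite in none, too close to call in 26; that count includes this pair.

For a pair of the class that was not counted, the difference at B3LYP-D3(BJ)/def2-SVP is kept as the estimate at B3LYP-D3(BJ)/def2-TZVP, with 1.1 kcal/mol either way covering eight cases out of ten; in 274 of the 300 ranked pairs the lower member stays the same; single reaction energies are shifted at least twice as much, 4.3 kcal/mol against 0.5 kcal/mol in the median; what is measured is the change of level, not the error of either level.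

In this pair the difference changes by 0.2 kcal/mol, within the rule's 1.1 kcal/mol; and the trifluoromethoxy member keeps the lower reaction energy from B3LYP-D3(BJ)/def2-SVP to B3LYP-D3(BJ)/def2-TZVP.

How often such an estimate holds was counted on some computed cases of the class; for further cases it may hold less often.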